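I read the drawing. `[BH3-:9][NH3+:1].FC(F)[C:5](c1ccccc1Cl)=[O:3]>>[BH2:9][NH2:1].FC(F)[C@H:5](c1ccccc1Cl)[OH:3]` is the 2-chlorophenyl case. C5 carries O3, a difluoromethyl group and the aryl ring. On the other partner, H1 sits on N1 and H9 sits on B9. Two bonds form, H1-O3 and H9-C5. Two bonds break, H1-N1 and B9-H9. The other ketone is `[O:3]=[C:5](c1cccc(Cl)c1)C(F)F`. One thing differs: the chlorine stands at the ortho position of the ring in one ketone and at the meta position in the other. Neither position is a reacting atom. The ring is bonded to C5, so the change sits next to a reacting atom, one ring carbon off or more.

What should the chlorine do? The forecaster reasoned that a meta chlorine should pull electron density from C5 through the bonds. It expected an ortho chlorine to pull harder from closer by. The forecaster argued that the ortho chlorine would also twist the ring out of the carbonyl plane. That twist should cost the ketone its conjugation with the ring. The forecaster concluded that the 2-chlorophenyl member would have the lower barrier. It judged that the gap would be small but clear.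

From here on I go by the calculation: the level is ωB97M-V/def2-TZVP//B3LYP-D3(BJ)/def2-SVP in the gas phase and the energies are given in electronic energy, unless something else is named; a barrier is counted from the separated molecules. The blind forecast that the 2-chlorophenyl member would have the lower barrier holds: the barrier in electronic energy above the separated molecules at ωB97M-V/def2-TZVP//B3LYP-D3(BJ)/def2-SVP in the gas phase for the 3-chlorophenyl member, 2.9 kcal/mol, is higher than that for the 2-chlorophenyl member, 1.6 kcal/mol. The calculation finds that the barrier in electronic energy above the separated molecules at ωB97M-V/def2-TZVP//B3LYP-D3(BJ)/def2-SVP in the gas phase of the 3-chlorophenyl member lies 1.3 kcal/mol above that of the 2-chlorophenyl member. As for the size of the gap, the blind forecast of 1.5 kcal/mol for the gap by which the 2-chlorophenyl member would lie below the other, both barriers taken in electronic energy above the separated molecules at ωB97M-V/def2-TZVP//B3LYP-D3(BJ)/def2-SVP in the gas phase, came out 0.2 kcal/mol too large, which counts as a hit.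

Now I look inside the two transition states. I need a yardstick for progress: by bond order is meant the Wiberg bond order in the IAO basis, at B3LYP-D3(BJ)/def2-SVP. The transition state is early in both members.

The change sits on the group bonded to C5. I ask about the hydride's bonds, B9-H9 and H9-C5. I take the 2-chlorophenyl member. At the transition state of the 2-chlorophenyl member, H1-O3 is less advanced than B9-H9, and B9-H9 is further along than H1-N1 at the transition state of the 2-chlorophenyl member.

Now the 3-chlorophenyl member. At the transition state of the 3-chlorophenyl member, B9-H9 is further along than H1-O3, and at the transition state of the 3-chlorophenyl member, B9-H9 is further along than H1-N1. I turn to the carbon end of the hydride's path. At the transition state of the 3-chlorophenyl member, H9-C5 is further along than H1-O3, and at the transition state of the 3-chlorophenyl member, H9-C5 is further along than H1-N1. Then H1, on its way from N1 to O3: at the transition state of the 3-chlorophenyl member, H1-O3 and H1-N1 are about equally far along.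

I set the two members side by side. In the calculation, the two members are about the same in the mean share of their change in bond order that the four forming and breaking bonds have made, the share of its change in bond order that H1-O3 has made, the share of its change in bond order that H9-C5 has made, the share of its change in bond order that H1-N1 has made, the share of its change in bond order that B9-H9 has made and the synchronicity, all at the transition state.

Where does the step end? The 2-chlorophenyl member gives `O[C@@H](c1ccccc1Cl)C(F)F` and `BN`. The calculation has it that the reaction energy in electronic energy between the separate, relaxed molecules of the two sides at ωB97M-V/def2-TZVP//B3LYP-D3(BJ)/def2-SVP in the gas phase for the 3-chlorophenyl member, -26.1 kcal/mol, is higher than that for the 2-chlorophenyl member, -30.0 kcal/mol.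

One more check of the barriers: in the calculation, the barrier in electronic energy above the separated molecules at B3LYP-D3(BJ)/def2-SVP in the gas phase for the 2-chlorophenyl member, -5.2 kcal/mol, is lower than that for the 3-chlorophenyl member, -3.3 kcal/mol.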